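Let us put on the board what the forecaster could see, and what not. It could see the two reactants, `C[C:9](NC[C:3](=O)[CH3:2])=[O:6]` and `[OH2:4]`, and the single product, `C[C:9](NC[C:3](=O)[OH:4])([OH:6])[CH3:2]`. It was told which bonds change, and it was told the method and the medium. No energy, no length and no bond order of the calculation was in front of it.

We read the drawn structures ourselves before we go on. C2 is a methyl carbon bonded to the ketone carbon C3 in the reactant, and in the product it is bonded to C9, the carbon of the amide carbonyl group. C9-C2 forms and C2-C3 breaks. The oxygen of the second reactant, O4, takes the vacated place, and C3-O4 forms, so C3 is drawn as the carbon of a carboxylic acid group in the product. The hydrogen H4 changes its oxygen: O4-H4 breaks and O6-H4 forms. C9-O6 drops to a single bond, and C9 has four single bonds in the product. The reacting atoms C2, C3, O4, H4, O6 and C9 form a ring of six atoms at the transition state.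

Now the forecaster's reasoning. The forecaster argued that a saturated carbon handed from one carbon to another has no cheap transition state, since the methyl group would have to be partly bonded to both carbons at once. It reasoned that the carbonyl groups could assist only weakly. The nitrogen on C9, the oxygen O6 and the acceptance of the proton were expected to trim the cost and nothing beyond that. On the geometry, the forecaster pictured the methyl group roughly equidistant in its bonding between C3 and C9, so that the forming bond C9-C2 would be stretched beyond a normal bond. The forecaster thought that the attack of O4 on C3 would be somewhat more advanced, because it judged the carbonyl carbon to be electrophilic and the oxygen to be oriented by the hydrogen transfer. With the heavy-atom bonds so balanced, the transition state was expected to be central.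

We turn to the calculation, geometry before energy. The saddle point shows 2.40 Å for C9-C2 and 1.47 Å for C3-O4 and 1.01 Å for O6-H4 and 2.15 Å for C2-C3 and 1.57 Å for O4-H4 at the transition state. To weigh these lengths we need bond orders, and here the bond orders are of Wiberg's kind, in the IAO basis and the charges are IAO charges, at B3LYP-D3(BJ)/def2-SVP on the data set's geometries. For the methyl carbon the calculation gives a C9-C2 bond order of 0.28 at the transition state and a C2-C3 bond order of 0.42. On the oxygen at C3 and the hydrogen at O6: the bond order of C3-O4 at the transition state, 0.84, is larger than that of O6-H4, 0.68. On how far each bond of the methyl carbon has come: C9-C2 has made 29% of its change in bond order at the transition state, and C2-C3 has made 58% of its change in bond order. On the new carbon-oxygen bond: C3-O4 has made 79% of its change in bond order. On the two bonds of the hydrogen: O4-H4 and O6-H4 are about equally far along at the transition state. Set against the new carbon-carbon bond, at the transition state, C9-C2 is less advanced than C3-O4. For the ring as a whole, the several forming and breaking bonds have made 66% of their change in bond order on average at the transition state, and the calculation gives a synchronicity of 0.83 at the transition state. The methyl carbon carries -0.63 e on C2 at the transition state, between 0.45 e on C3 and 0.42 e on C9.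

How high does this saddle point stand? For what comes next, the level is B3LYP-D3/TZVP in the gas phase and the energies are given in electronic energy, unless something else is named; a barrier is counted from the separate reactants, each as the data set optimised it on its own. The RGD1 data set gives the energies, at B3LYP-D3/TZVP; ours, on the set's geometries, are the bond orders and charges, at B3LYP-D3(BJ)/def2-SVP; the set assigned the saddle point to this reaction with a trained classifier, and it reports no path followed from it at a DFT level. The calculation gives a barrier of 69.9 kcal/mol in electronic energy at B3LYP-D3/TZVP in the gas phase (above the separate reactants, each as the data set optimised it on its own). For the two sides it gives a reaction energy in electronic energy at B3LYP-D3/TZVP in the gas phase (between the molecules of the two sides, each as the data set optimised it on its own) that comes to 0.4 kcal/mol. For the way back it gives a reverse barrier of 69.6 kcal/mol in electronic energy at B3LYP-D3/TZVP in the gas phase (above the product as the data set optimised it on its own).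

Now the verdicts, item by item. On the barrier: the blind forecast of 72.0 kcal/mol for the barrier in electronic energy at B3LYP-D3/TZVP in the gas phase (above the separate reactants, each as the data set optimised it on its own) lies 2.1 kcal/mol over the calculated value. On the new carbon-carbon bond: the blind forecast of 2.15 Å for C9-C2 at the transition state is 0.25 Å shorter than the calculated value. On the new carbon-oxygen bond: the forecast of 1.80 Å for C3-O4 is 0.33 Å longer than the calculated value. On the position of the transition state: the blind forecast that the transition state would be central does not hold: this is a late transition state.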